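The forecaster reasoned from `CC(=O)N(C)c1cc[c:2](-[c:1]2[n:4][o:3][c:9](=O)[o:5]2)cn1>>CC(=O)N(C)c1cc[c:2]([N:4]=[C:1]=[O:5])cn1.O=[C:9]=[O:3]` that the ring bond N4-O3 should be the natural trigger of the whole event. As drawn, from left to right, this step is a loss of carbon dioxide from a dioxazolone to an isocyanate (the Lossen type). The ring of the reactant has five atoms: C1, N4, O3, C9 and O5. C1 carries the pyridine ring through C2, and that pyridine ring bears the amide nitrogen. As drawn, one bond forms, C2-N4, and three break: C2-C1, N4-O3 and C9-O5.

The forecaster thought that N4-O3 should be the weakest link of the ring. It reasoned that its cleavage would turn N4 into an electron-poor centre. It argued that the pyridine ring, with its amide nitrogen, should donate into that centre and ease the shift of C2. It also reasoned that cleaving two ring bonds in concert should be costly and that heating should be needed. The forecaster guessed a figure for the barrier on those two thoughts. The forecaster assumed that the aryl shift and the loss of O5 from C9 would trail the nitrogen-oxygen rupture. It expected C2-N4 to be still long at the saddle point. It expected C9-O5 to be stretched but not yet gone. It concluded that the transition state should lie early because the other changes should have hardly progressed.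

What has to be fixed before any energy can mean something? The convention comes first: the level is PBE0-D3(BJ)/def2-SVP//B3LYP-D3(BJ)/def2-SVP in the gas phase and the energies are given in electronic energy, unless something else is named; a barrier is counted from the reactant at its lowest located minimum. Does the step pay for itself at all? The calculation assigns it a reaction energy of -35.1 kcal/mol in electronic energy between the separate, relaxed molecules of the two sides at PBE0-D3(BJ)/def2-SVP//B3LYP-D3(BJ)/def2-SVP in the gas phase. And how high is the climb on the way there? On the geometries optimised at B3LYP-D3(BJ)/def2-SVP, the saddle point's and those of the minima on both sides, the barrier in electronic energy above the reactant at its lowest located minimum in the gas phase comes to 41.3 kcal/mol at B3LYP-D3(BJ)/def2-SVP, 52.7 kcal/mol at M06-2X/6-31G(d), 50.0 kcal/mol at M06-2X/def2-TZVP, 45.1 kcal/mol at ωB97M-V/def2-TZVP and 48.7 kcal/mol at PBE0-D3(BJ)/def2-SVP. The blind forecast of 31.0 kcal/mol for the barrier in electronic energy above the reactant at its lowest located minimum at PBE0-D3(BJ)/def2-SVP//B3LYP-D3(BJ)/def2-SVP in the gas phase came out 17.7 kcal/mol too low. Does the surrounding medium matter here? Going from the gas phase to the SMD (solvation model based on density) continuum model of acetonitrile at B3LYP-D3(BJ)/def2-SVP, in electronic energy, moves the barrier, counted from the reactant at its lowest located minimum, by 0.6 kcal/mol, which counts as about the same.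

Is there one saddle point to inspect, or several? The optimised structure has a single imaginary frequency of 429i cm-1, and the path runs in one stage. What then has to be known is where the migrating carbon stands. The saddle point has C2-N4 at 2.13 Å at the transition state. The forecast of 2.15 Å for C2-N4 came out 0.02 Å too long, which counts as a hit. The departing carbon dioxide is the next question. The path has C9-O5 at 1.38 Å at the reactant end of the path and C9-O5 at 2.07 Å at the transition state. On that ring bond, the forecast of 1.65 Å for C9-O5 came out 0.42 Å too short. Two breaking bonds remain to be checked. The path has N4-O3 at 1.41 Å at the reactant end of the path and N4-O3 at 1.94 Å at the transition state. It also has C2-C1 at 1.45 Å at the reactant end of the path and C2-C1 at 1.52 Å at the transition state.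

Which atoms carry the motion across the saddle point? Of the stretching of the four forming and breaking bonds in the imaginary mode, N4-O3 makes up 43%, and of the stretching of the four forming and breaking bonds in the imaginary mode, C9-O5 makes up 37%. The remaining two bonds need asking about as well: of the stretching of the four forming and breaking bonds in the imaginary mode, C2-N4 makes up 20%, and of the stretching of the four forming and breaking bonds in the imaginary mode, C2-C1 makes up 0%.

A length is one measure, and a second one needs a definition: by bond order is meant the Wiberg bond order in the IAO basis, by charge the IAO charge, at B3LYP-D3(BJ)/def2-SVP. The new bond stands at a C2-N4 bond order of 0.18 at the transition state. Among the breaking bonds, the bond order of N4-O3 at the transition state, 0.34, is smaller than that of C2-C1, 0.86, and the bond order of N4-O3 at the transition state, 0.34, is larger than that of C9-O5, 0.23. How do these values compare with the ends of the path? C2-N4 has made 16% of its change in bond order at the transition state, and C2-C1 has made 20% of its change in bond order. For the two ring bonds, N4-O3 has made 66% of its change in bond order, and C9-O5 has made 77% of its change in bond order. By this measure, the guess that the loss of O5 from C9 would trail the nitrogen-oxygen rupture does not hold. On average the four forming and breaking bonds stand at 45% of their change in bond order. The blind forecast that the transition state would be early does not hold: the saddle point is central.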